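What is the barrier of the step `N#Cc1ccc([N:4]=[N+:9]=[N-:6])cc1.C[CH:1]=[CH2:5]>>C[C@H:1]1[N:6]=[N:9][N:4](c2ccc(C#N)cc2)[CH2:5]1`, and what exactly does that number stand for?

The bonds to be made are N4-C5 and N6-C1. N4 is the azide nitrogen that carries the benzene ring with its cyano group, and N6 is the terminal nitrogen of the azide. C1 is the alkene carbon bearing the methyl group, and C5 is the methylene end. C1-C5 drops to a single bond, and N4-N9 drops to a single bond. N9 stays in the chain between N4 and N6, so a ring of five atoms closes: N4, N9, N6, C1 and C5.

The step drawn here, read from left to right, is a 1,3-dipolar cycloaddition of an azide to an alkene.

What remains open is a height. How far above its starting point does the saddle point lie, in which kind of energy, and from which starting point is the count taken? Which way does each term of the energy move it?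

The setting, unless another is named: electronic energy, ωB97M-V/def2-TZVP//B3LYP-D3(BJ)/def2-SVP, the gas phase, with a barrier measured from the separated molecules.

The calculation arrives at a barrier that comes to 19.6 kcal/mol above the separated molecules, in electronic energy at ωB97M-V/def2-TZVP//B3LYP-D3(BJ)/def2-SVP in the gas phase. The first correction brings a barrier that comes to 20.9 kcal/mol above the separated molecules, in electronic energy with zero-point energy at ωB97M-V/def2-TZVP//B3LYP-D3(BJ)/def2-SVP in the gas phase. Thermal terms come next. Going from electronic energy to enthalpy at B3LYP-D3(BJ)/def2-SVP in the gas phase moves the barrier, counted from the separated molecules, by 0.7 kcal/mol: the two values count as about the same.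

The free energy follows, at first with every vibration treated as harmonic. The saddle point then stands at a barrier that comes to 32.7 kcal/mol above the separated molecules, in free energy (harmonic, 1 atm) at ωB97M-V/def2-TZVP//B3LYP-D3(BJ)/def2-SVP in the gas phase.

The treatment of low modes after Grimme gives each vibration an entropy between that of a harmonic oscillator and that of a free rotor, the softer the vibration, the closer to the rotor, while zero-point energy and enthalpy stay harmonic. This treatment yields a barrier that comes to 33.6 kcal/mol above the separated molecules, in free energy (low modes after Grimme, 1 atm) at ωB97M-V/def2-TZVP//B3LYP-D3(BJ)/def2-SVP in the gas phase.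

The standard state is the last choice. The harmonic treatment now comes out at a barrier that comes to 30.8 kcal/mol above the separated molecules, in free energy (harmonic, 1 M) at ωB97M-V/def2-TZVP//B3LYP-D3(BJ)/def2-SVP in the gas phase. The treatment of low modes comes out at a barrier that comes to 31.7 kcal/mol above the separated molecules, in free energy (low modes after Grimme, 1 M) at ωB97M-V/def2-TZVP//B3LYP-D3(BJ)/def2-SVP in the gas phase.

From where is the count taken? The two partners also form a complex, and this minimum at the reactant end of the path is a second starting point. Counting from it, the calculation has a barrier that comes to 23.6 kcal/mol above the complex of the two partners, in electronic energy at ωB97M-V/def2-TZVP//B3LYP-D3(BJ)/def2-SVP in the gas phase. The free energy with low modes treated as above comes to a barrier that comes to 25.7 kcal/mol above the complex of the two partners, in free energy (low modes after Grimme, 1 atm) at ωB97M-V/def2-TZVP//B3LYP-D3(BJ)/def2-SVP in the gas phase.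

How far apart do the two starting points lie? Counted from the complex of the two partners the barrier in electronic energy at B3LYP-D3(BJ)/def2-SVP in the gas phase is 5.2 kcal/mol higher than counted from the separated molecules. The depth of the complex is no sharp number here: in a double-zeta basis close partners borrow each other's basis functions, and that lowers both the complex and the transition state by a few kcal/mol against the separated molecules.

Where does the step lead? The calculation finds a -25.2 kcal/mol reaction energy between the minima at the two ends of the path, in electronic energy at B3LYP-D3(BJ)/def2-SVP in the gas phase. The step has a -28.7 kcal/mol reaction energy between the minima at the two ends of the path, in electronic energy at ωB97M-V/def2-TZVP//B3LYP-D3(BJ)/def2-SVP in the gas phase.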